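What could the forecaster see? It saw the drawn structures and the two bonds that change: `C1[C@H]([C@H]2CCCC[N:7]2CC1)/C=C(/c1ccccc1)c1cc(ccc1)Cl.c1cc(ccc1F)[CH2:8][Br:2]>>Fc1ccc([CH2:8][N@@+:7]23CCCC[C@@H]2[C@H](/C=C(/c2ccccc2)c2cccc(Cl)c2)CCC3)cc1.[Br-:2]`. It saw no number of the calculation, neither an energy nor a length. The drawing shows an SN2 attack on an alkyl halide by a tertiary amine. In the drawing, N7 is a tertiary nitrogen shared by two six-membered rings. C8 is a methylene carbon between Br2 and a fluorinated benzene ring. N7-C8 forms and C8-Br2 breaks. In the product N7 carries four carbon substituents and a positive charge, beside a bromide anion. Three things have to be known: how high the barrier is, and how long each of the two bonds is at the transition state.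

The forecaster reasoned that two neutral partners would become an ion pair, with only their mutual attraction to support the developing charges. It expected the benzylic position and the good leaving group to lower the barrier. It reasoned that the surroundings of the nitrogen would hamper the approach and raise the barrier. The forecaster judged the barrier by weighing these effects against each other. The forecaster expected the carbon-bromine bond to be stretched well beyond its normal length. The forecaster pictured the forming nitrogen-carbon bond as long but clearly developed. It reasoned that the benzylic system should support a loose transition state.

What is the height of the climb? The measure is gas-phase electronic energy, from the complex of both partners, save where noted. A neural network potential named OrbMol v2 gave both geometries and energies. The calculation finds a 25.0 kcal/mol barrier. The blind guess of 18.0 kcal/mol for the barrier was 7.0 kcal/mol too low. The barrier comes from one starting conformer.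

Next comes the geometry. How straight is the line through the three reacting atoms? The computed structure shows N7-C8-Br2 at 159° at the saddle point. How far have the two bonds changed? Charges and Wiberg bond orders were computed with GFN2-xTB.

The bond to the departing bromine needs checking on its own. The saddle point shows a C8-Br2 bond order of 0.44 at the saddle. For its length, the reactants have C8-Br2 of length 1.96 Å at the reactant end of the path, and the saddle point has a C8-Br2 length of 2.59 Å at the saddle point. The forecast of 2.50 Å for C8-Br2 ended up 0.09 Å too short.

What of the bond being made? The saddle point carries an N7-C8 bond order of 0.35. In the product the calculation shows N7-C8 measuring 1.53 Å in the path's last minimum, and the saddle point has an N7-C8 length of 2.01 Å at the saddle. The forecast of 2.12 Å for N7-C8 lay 0.11 Å too long. The potential was trained to match ωB97M-V/def2-TZVPD.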